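The forecaster had only the drawings in front of it: two small molecules, the product, and the list of bonds that change. It saw no energy, no optimised structure and no distance. The reaction is `C/[CH:1]=[N:9]/O.[H]/N=[CH:5]/[NH:4]C>>[H]/N=[CH:5]/[CH:1](C)[N:9](O)[NH:4]C`. To name the pieces: partner A is `[H]/N=[CH:5]/[NH:4]C`, which bears N4 and C5, and partner B is `C/[CH:1]=[N:9]/O`, which bears C1 and N9. In partner A the methylamino nitrogen N4 is bonded to C5, and C5 also carries the imine nitrogen. In partner B the carbon C1 bears a methyl group and is doubly bonded to N9, which bears the hydroxyl group. In the product C5-C1 forms, N4-N9 forms, and N4-C5 breaks, so the methylamino group moves from carbon to the oxime nitrogen. The reacting atoms C1, N9, N4 and C5 make a ring of four atoms at the transition state.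

The forecaster reasoned that the two partners offer no helpful polarity. It thought that C5 and C1 are both electron-poor carbons, and it thought that N4 and N9 both carry lone pairs. The forecaster argued that the bond to be broken would have some double-bond character through its link with the imine nitrogen, so it expected the cost to lie toward the top of what it assumed for four-centre exchanges of this sort. For the geometry, the forecaster pictured N4-C5 as clearly stretched at the transition state. It expected the new bond from N4 to N9 to be of the same length, since it assumed that the bonds made and broken at a migrating nitrogen would stand at like distances. With making and breaking both thought to be partly done, the forecaster concluded that the transition state would be central.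

Now to the optimised saddle point. It has a single imaginary frequency of 571i cm-1, and the path runs in one stage. The bond being made at the migrating nitrogen comes first here: the structure shows an N4-N9 distance of 1.85 Å at the transition state, against an N4-N9 distance of 1.38 Å at the product end of the path. On this distance, the blind forecast of 1.95 Å for N4-N9 at the transition state is 0.10 Å longer than the calculated value and counts as a hit. The bond that N4 has to give up starts from an N4-C5 distance of 1.36 Å at the reactant end of the path, and the saddle point has an N4-C5 distance of 1.58 Å at the transition state. The forecast of 1.95 Å for N4-C5 is 0.37 Å longer than the calculated value. The carbon-carbon contact is found with a C5-C1 distance of 1.64 Å, and the path ends at a C5-C1 distance of 1.52 Å at the product end of the path.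

How far has each bond come? A word on definitions: bond orders are Wiberg bond orders in the IAO basis and charges are IAO charges, at B3LYP-D3(BJ)/def2-SVP. By that count C5-C1 stands at 80% of its change in bond order at the transition state, N4-N9 stands at 56% of its change in bond order, and N4-C5 stands at 35% of its change in bond order. Over all of them, the three forming and breaking bonds have made 57% of their change in bond order on average. As to where the saddle point lies, the blind forecast that the transition state would be central holds: the transition state is central.

That leaves the cost. For the energies, what follows is electronic energy at ωB97M-V/def2-TZVP on geometries from B3LYP-D3(BJ)/def2-SVP in the gas phase wherever nothing else is named, with each barrier counted from the complex of the two partners. Splitting the saddle point into its two fragments, the calculation asks 49.7 kcal/mol of electronic energy to distort partner A into its transition-state shape at B3LYP-D3(BJ)/def2-SVP in the gas phase. The other fragment needs 31.8 kcal/mol of electronic energy to distort partner B into its transition-state shape at B3LYP-D3(BJ)/def2-SVP in the gas phase. What comes back is an electronic interaction energy of -5.1 kcal/mol between the two distorted partners at the transition state at B3LYP-D3(BJ)/def2-SVP in the gas phase. The product side lies at a 20.2 kcal/mol reaction energy in electronic energy between the minima at the two ends of the path at ωB97M-V/def2-TZVP//B3LYP-D3(BJ)/def2-SVP in the gas phase. Counted from the free molecules, there is a barrier in electronic energy above the separated molecules at B3LYP-D3(BJ)/def2-SVP in the gas phase that comes to 76.5 kcal/mol. The climb itself is a barrier in electronic energy above the complex of the two partners at ωB97M-V/def2-TZVP//B3LYP-D3(BJ)/def2-SVP in the gas phase that comes to 87.8 kcal/mol. For this number, the blind forecast of 55.0 kcal/mol for the barrier in electronic energy above the complex of the two partners at ωB97M-V/def2-TZVP//B3LYP-D3(BJ)/def2-SVP in the gas phase lies 32.8 kcal/mol under the calculated value.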